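On the page I have `FC(F)[CH2:8][OH:7].FC(F)(F)c1cccc([CH:4]=[O:5])c1>>FC(F)[CH:8]=[O:7].FC(F)(F)c1cccc([CH2:4][OH:5])c1`. The forecaster reasoned at once that no metal or acid would be there to polarise the carbonyl. The step drawn here, read from left to right, is an uncatalysed transfer of two hydrogens from an alcohol to a carbonyl group. Partner A is `[OH:7][CH2:8]C(F)F`, which bears H8, O7, C8 and H7, and partner B is `[O:5]=[CH:4]c1cccc(C(F)(F)F)c1`, which bears C4 and O5.

I read the drawing now, one bond at a time. Two bonds form, H8-C4 and H7-O5. Two bonds break, H8-C8 and O7-H7. C8-O7 gains double-bond character. C4-O5 drops to a single bond. H8 travels from C8 to C4. H7 travels from O7 to O5. Neither molecule carries a formal charge. The difluoromethyl group stands on C8. The trifluoromethyl group stands on the ring, meta to the carbon that bears C4. That is all the drawing gives me.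

Now I follow the forecaster's chain, link by link. The forecaster reasoned that pushing a hydride between two carbons would be hard. It reasoned that the proton relay between the two oxygens would need a tightly closed ring. The forecaster argued that the difluoromethyl group would make the departing hydride less available. It thought the trifluoromethyl group should ease the hydride's arrival at C4. The forecaster judged that an unstable fluorinated aldehyde would be a poor trade for a stable aryl aldehyde. It concluded that the step should be endothermic. It argued that this cost should push the barrier up further. The forecaster inferred that the transition state should be late. It expected H8 to sit closer to C4 than to C8. It guessed one value for the barrier and one for each of those two lengths.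

Those are the claims I carry forward. Now the calculation.

I need an energy, and an energy needs a convention. The setting, unless another is named: electronic energy with zero-point energy, ωB97M-V/def2-TZVP//B3LYP-D3(BJ)/def2-SVP, the gas phase, with a barrier measured from the separated molecules. The climb comes next. The barrier in electronic energy with zero-point energy above the separated molecules in the gas phase, always with the saddle point and the minima on both sides as optimised at B3LYP-D3(BJ)/def2-SVP, comes to 21.4 kcal/mol at B3LYP-D3(BJ)/def2-SVP, 26.9 kcal/mol at B3LYP-D3(BJ)/def2-TZVP, 23.8 kcal/mol at PBE0-D3(BJ)/def2-TZVP, 29.5 kcal/mol at ωB97X-D/def2-TZVP and 30.5 kcal/mol at ωB97M-V/def2-TZVP. The blind forecast of 35.0 kcal/mol for the barrier in electronic energy with zero-point energy above the separated molecules at ωB97M-V/def2-TZVP//B3LYP-D3(BJ)/def2-SVP in the gas phase was 4.5 kcal/mol too high.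

I look at the saddle point itself. The structure has a single imaginary frequency of 1351i cm-1, and the path runs in one stage.

Now H8, the atom in the middle. On the side of C4, the optimised structure has an H8-C4 distance of 1.36 Å at the transition state. The forecast of 1.32 Å for H8-C4 was 0.04 Å too short, which counts as a hit.

I stay with H8 and cross to C8. The path opens with an H8-C8 distance of 1.11 Å at the reactant end of the path and goes on to an H8-C8 distance of 1.34 Å at the transition state. The forecast of 1.38 Å for H8-C8 was 0.04 Å too long, which counts as a hit.

H7 is the other traveller. Here I read an H7-O5 distance of 1.12 Å and an O7-H7 distance of 1.28 Å.

Next I want a measure of bonding and of charge. Charges are IAO charges and bond orders are Wiberg bond orders in the IAO basis, at B3LYP-D3(BJ)/def2-SVP. Which way does charge run? Partner A has given up 0.17 e of charge at the transition state, and partner B has taken up 0.17 e of charge at the transition state. I look at two carbons. For the carbon of partner B I have C4 with a charge of 0.26 e at the reactant end of the path, then C4 with a charge of 0.13 e at the transition state. For the carbon of partner A I have C8 with a charge of -0.06 e at the reactant end of the path, then C8 with a charge of 0.10 e at the transition state.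

Which orbital pairing lies closer? The gap from the HOMO of partner B to the LUMO of partner A at B3LYP-D3(BJ)/def2-SVP, 8.4 eV, is larger than the gap from the HOMO of partner A to the LUMO of partner B at B3LYP-D3(BJ)/def2-SVP, 5.6 eV.

What does each partner pay to reach this geometry? The electronic distortion energy of partner A at B3LYP-D3(BJ)/def2-SVP in the gas phase, 61.6 kcal/mol, is larger than that of partner B, 14.8 kcal/mol. Against that cost stands an electronic interaction energy of -51.8 kcal/mol between the two distorted partners at the transition state at B3LYP-D3(BJ)/def2-SVP in the gas phase.

One question remains: where does the transition state sit? I take H8 on its two sides. H8-C4 has covered 48% of the way to its product bond order at the transition state, and H8-C8 has covered 50% of the way to its product bond order. H8-C8 and H8-C4 are about equally far along at the transition state. H7 gets the same check. H7-O5 has covered 59% of the way to its product bond order at the transition state, and O7-H7 has covered 59% of the way to its product bond order. At the transition state, H7-O5 and O7-H7 are about equally far along. One figure is left. The four forming and breaking bonds have made 54% of their change in bond order on average at the transition state. The blind forecast that the transition state would be late does not hold: the transition state is central.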